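`CC(C)[C:9]#[N+:7][O-:2].C[CH:4]=[S:3]`

One group is different, and it stands on C9: the isopropyl member starts from `CC(C)C#[N+][O-]`, the cyano member from `N#CC#[N+][O-]`, and both meet `CC=S`. Where does that group sit relative to the bonds that change? Draw the step for the isopropyl member and follow the labels: `CC(C)[C:9]#[N+:7][O-:2].C[CH:4]=[S:3]>>CC(C)[C:9]1=[N:7][O:2][C@@H:4](C)[S:3]1`. C9-S3 forms, O2-C4 forms, S3-C4 drops to a single bond, N7-C9 drops to a double bond, and the product is a ring of C9, N7, O2, C4 and S3. The varied group sits directly on C9, an atom that takes on a new bond. The second new bond, O2-C4, does not touch C9.

You now have three questions in front of you. What does this one change do to the barrier? What happens to each new bond at the transition state? And what charge sits on each reacting atom?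

Take the barrier to begin with. The level is ωB97M-V/def2-TZVP//B3LYP-D3(BJ)/def2-SVP in the gas phase, the energies are given in electronic energy and a barrier is counted from the separated molecules, unless something else is named. In the calculation, going from the cyano member to the isopropyl member lowers the barrier in electronic energy above the separated molecules at ωB97M-V/def2-TZVP//B3LYP-D3(BJ)/def2-SVP in the gas phase by 4.3 kcal/mol, from 5.8 kcal/mol to 1.5 kcal/mol.

Now you look inside the two transition states. The charges are IAO charges and the bond orders are of Wiberg's kind, in the IAO basis, at B3LYP-D3(BJ)/def2-SVP. The group stands on C9, so your next question concerns the new bond at that atom. How long is C9-S3 in each member? In the optimised structures, C9-S3 at the transition state of the isopropyl member, 2.49 Å, is longer than that bond at the transition state of the cyano member, 2.45 Å. And what about O2-C4, at the other side of the ring? Here you find that O2-C4 at the transition state of the isopropyl member, 2.27 Å, is shorter than that bond at the transition state of the cyano member, 2.39 Å. How evenly do the two bonds move in the isopropyl member? O2-C4 and C9-S3 are about equally far along at the transition state of the isopropyl member. And where on the path do these saddle points stand? Computed for the pair, the transition state is early in both members.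

Turn to the charges, atom by atom, beginning at the atom that carries the group. On that atom, the charge on C9 at the transition state of the cyano member, -0.01 e, is more negative than that at the transition state of the isopropyl member, 0.05 e. Move to the oxygen, and the charge on O2 at the transition state of the cyano member, -0.26 e, is more positive than that at the transition state of the isopropyl member, -0.33 e. Then comes the carbon of the partner, where the charge on C4 at the transition state of the cyano member, -0.15 e, and that at the transition state of the isopropyl member, -0.15 e, are about the same.

Where does the step end? Here the calculation has it that the reaction energy in electronic energy between the separate, relaxed molecules of the two sides at ωB97M-V/def2-TZVP//B3LYP-D3(BJ)/def2-SVP in the gas phase for the cyano member, -49.2 kcal/mol, and that for the isopropyl member, -49.4 kcal/mol, are about the same. You can judge for yourself how far the effect on the barrier hangs on the method: the barrier in electronic energy above the separated molecules at B3LYP-D3(BJ)/def2-SVP in the gas phase for the isopropyl member, -2.2 kcal/mol, is lower than that for the cyano member, 3.0 kcal/mol.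

One reacting atom remains, the sulfur. At this atom, the charge on S3 at the transition state of the isopropyl member, -0.11 e, is more negative than that at the transition state of the cyano member, -0.01 e. Does the charge on S3 go along with the barrier in this pair?

In this pair the lower barrier in electronic energy above the separated molecules at ωB97M-V/def2-TZVP//B3LYP-D3(BJ)/def2-SVP in the gas phase goes with the more negative charge on S3 at the transition state.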